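From `F[C:9][F:6].COC(=O)OC(C)(C)[C:5]#[CH:3]>>COC(=O)OC(C)(C)[C:5]1=[CH:3][C@@:9]1(F)[F:6]`: break nothing outright, make C9-C3 and C9-C5.

As drawn, from left to right, this step is an addition of a singlet carbene to an alkyne (a cyclopropene forms).

The carbene is `F[C:9][F:6]`: C9 is a divalent carbon carrying two fluorines, F6 and a second one, and it has no hydrogen. The alkyne is `[CH:3]#[C:5]C(C)(C)OC(=O)OC`, a terminal one, with C3 as the end carbon and its single hydrogen, and C5 as the inner carbon. C5 is bonded to a quaternary carbon, which carries two methyl groups and an oxygen of a methyl carbonate. That oxygen stands one carbon away from C5, and the carbonyl group stands one oxygen further out. The product is `COC(=O)OC(C)(C)[C:5]1=[CH:3][C:9]1(F)[F:6]`, with a new three-membered ring of C3, C5 and C9. C3-C5, the triple bond of the alkyne, is the double bond of this ring. C9 is now a ring carbon bearing both fluorines, C3 has its hydrogen, and C5 has the quaternary carbon.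

Gas phase, electronic energies, barriers from the separated molecules; the geometries come from B3LYP-D3(BJ)/def2-SVP. Between B3LYP/def2-SVP and B3LYP-D3(BJ)/def2-SVP this step's barrier moves by -4.7 kcal/mol: from 8.3 kcal/mol to 3.6 kcal/mol. Its class, 82 steps computed alike, has a median of -4.4 kcal/mol for that change, with eight of ten from -5.2 kcal/mol to -3.6 kcal/mol: this step lies inside that span. An estimate for a next step of the class computed alike: its barrier at B3LYP/def2-SVP and the class's median on top, 0.8 kcal/mol either way, for the barrier at B3LYP-D3(BJ)/def2-SVP; eight of ten or more of the counted steps bear that out. Two distances for this step: 4.7 kcal/mol between its barriers at B3LYP/def2-SVP and at B3LYP-D3(BJ)/def2-SVP as they stand, 0.3 kcal/mol once the median is added (3.9 kcal/mol): the latter is within the allowance. The 82 steps counted include this step.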